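`[H]/[N:3]=[C:6](/C)O.C[C:1](O)([OH:8])[CH2:5]O`

The bonds to be made and broken, C6-C5, N3-H8, C5-C1 and H8-O8, all stand in this reaction: `[H]/[N:3]=[C:6](/C)O.C[C:1](O)([OH:8])[CH2:5]O>>C[C:1](O)=[O:8].C[C:6](O)([NH2:3])[CH2:5]O`. What is called its class here: steps of two public data sets, computed anew, whose bonds form, break and change in order between the same elements and in the same pattern as this one's. What are the two starting molecules? One is `[H]/[N:3]=[C:6](/C)O`: C6 carries a methyl group and a hydroxyl group and is double-bonded to N3, and N3 carries one hydrogen. The other is `C[C:1](O)([OH:8])[CH2:5]O`, with two hydroxyl groups on one carbon: C1 carries a methyl group, a hydroxyl group, the oxygen O8 with its hydrogen H8, and the methylene carbon C5. C5 carries a hydroxyl group of its own. Which bonds form? C6-C5 forms between the methylene carbon of one molecule and the carbon of the carbon-nitrogen double bond of the other, and N3-H8 forms at the nitrogen. Which bonds break? C5-C1 breaks, which takes the methylene carbon off C1, and H8-O8 breaks, which takes the hydrogen off the oxygen. Do any bonds change order? Yes, two: C1-O8 rises to a double bond, and C6-N3 drops to a single bond. All of this belongs to the same step, and at the saddle point the reacting atoms C1, O8, H8, N3, C6 and C5 form a ring of six atoms. What comes out? C1 now bears its methyl group, its hydroxyl group and a doubly bonded O8, which makes acetic acid, `CC(=O)O`. C6 now bears its methyl group, its hydroxyl group, an amino group built on N3, and C5 with its hydroxyl group, which makes `CC(N)(O)CO`.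

Barriers from the separated molecules, in electronic energy, in the gas phase, on geometries optimised at B3LYP-D3(BJ)/def2-SVP. At M06-2X/def2-TZVP this step's barrier is 68.5 kcal/mol, at ωB97M-V/def2-TZVP 69.0 kcal/mol: a move by +0.5 kcal/mol. The 130 steps of its class computed alike show +0.6 kcal/mol in the median for that change, eight of ten between -0.6 kcal/mol and +1.4 kcal/mol: this step lies inside that span. The barrier at M06-2X/def2-TZVP with the class's median added came within 1.2 kcal/mol of the barrier at ωB97M-V/def2-TZVP in eight of ten or more of these steps: allow for as much on a next step of the class. For this step the sum is 69.1 kcal/mol and the barrier at ωB97M-V/def2-TZVP 69.0 kcal/mol: 0.1 kcal/mol apart, within the allowance; with nothing added the two barriers lie 0.5 kcal/mol apart; this step is itself among the 130 steps counted.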